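The bonds to be made and broken, by atom label, come straight off the drawing: `CC(=O)OC[C:8](=[CH2:1])[CH-:4][N+:3](C)=[CH2:7]>>CC(=O)OC[C:8]1=[CH:4][N:3](C)[CH2:7][CH2:1]1`. As drawn, from left to right, this step is a 1,5-electrocyclisation of a C-vinyl azomethine ylide.

On the left stands an open-chain azomethine ylide. Its nitrogen, N3, carries the positive charge and a methyl group, and has a double bond to the methylene carbon C7. C4, a carbon with one hydrogen, carries the negative charge and links N3 to C8. C8 has a double bond to the methylene end C1 and also bears the side chain, a methylene joined through oxygen to an acetate ester. On the right stands a neutral molecule with a five-membered ring made of N3, C4, C8, C1 and C7.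

The new bond is C7-C1, a single bond between the two methylene ends, and no bond is lost outright. C4-C8 rises to a double bond, while N3-C7 and C8-C1 each drop to a single bond. The new double bond has C4, with its hydrogen and with N3 beside it, at one end and C8, with the side chain, at the other. The two formal charges of the ylide are absent from the product, where N3 has three single bonds, to C4, C7 and the methyl carbon.

By reaction energy is meant the difference between the reactant and the product, each at its lowest located minimum; one set of geometries, optimised at B3LYP-D3(BJ)/def2-SVP, serves both levels; the comparison is of electronic energies in the gas phase. At M06-2X/def2-TZVP this step's reaction energy is -41.4 kcal/mol; at ωB97M-V/def2-TZVP it is -44.9 kcal/mol: the reaction energy shifts by -3.5 kcal/mol. For this class (124 counted steps), the shift has a median of -3.5 kcal/mol, eight of ten from -4.4 kcal/mol to -2.1 kcal/mol; this step is among those counted and lies inside that span. On a further step of the class, take 3.5 kcal/mol off the value at M06-2X/def2-TZVP, and the result estimates that step's reaction energy at ωB97M-V/def2-TZVP, give or take 1.4 kcal/mol, that span's farthest reach from its median; that margin is on the change of level alone. On this step -41.4 kcal/mol less 3.5 kcal/mol gives -44.9 kcal/mol, which is the value computed at ωB97M-V/def2-TZVP to the tenth.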